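What barrier does this step have, and what do I allow for on a next step of its class?

Let us begin with what sits on and next to the reacting atoms, as drawn: `ClC=[C:4]=[O:5].C[C:1](F)=[C:6]=O>>C[C@@:1]1(F)/[C:4](=C\Cl)[O:5][C:6]1=O`. As drawn, from left to right, this step is a [2+2] cycloaddition of two ketenes to a 4-alkylidene beta-lactone (the diketene type).

Take the chlorine-bearing molecule, `[O:5]=[C:4]=CCl`. Its ketene carbon C4 holds a double bond to O5 and a double bond to a neighbouring carbon. That neighbour has no label, and it bears one chlorine and one hydrogen. The chlorine therefore stands one atom away from C4, and O5 bears nothing beyond C4.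

Now the other molecule, `C[C:1](F)=[C:6]=O`. Here C1 bears a methyl group and a fluorine directly, and it holds a double bond to C6. C6 is the ketene carbon of this molecule, with a double bond to an oxygen that carries no label.

Each molecule brings a pair of bonded atoms: C1 and C6 from one, C4 and O5 from the other. Two bonds form between the molecules. C1-C4 forms as a new carbon-carbon bond, and C6-O5 forms as a new carbon-oxygen bond. Within the molecules, C1-C6 drops to a single bond, and C4-O5 drops to a single bond.

The product, `C[C@:1]1(F)[C:6](=O)[O:5]/[C:4]1=C/Cl`, holds a new four-membered ring of three carbons and one oxygen. In it, C1 bears the methyl group and the fluorine as a stereocentre, C4 bears the chlorine-carrying carbon by a double bond outside the ring, and C6 bears the unlabelled oxygen by its double bond.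

Electronic energies in the gas phase, barriers from the separated molecules; both levels on geometries from B3LYP-D3(BJ)/def2-SVP. 10.0 kcal/mol at B3LYP-D3(BJ)/def2-SVP, 12.6 kcal/mol at ωB97M-V/def2-TZVP: this step's barrier moves by +2.6 kcal/mol between the two. For that change the class's median is +2.4 kcal/mol over 266 steps computed alike; eight of ten lie between +0.7 kcal/mol and +3.4 kcal/mol; this step lies inside that span. The barrier at B3LYP-D3(BJ)/def2-SVP with the class's median added came within 1.7 kcal/mol of the barrier at ωB97M-V/def2-TZVP in eight of ten or more of these steps: allow for as much on a next step of the class. On this step itself 10.0 kcal/mol with the median added gives 12.4 kcal/mol, 0.2 kcal/mol from the 12.6 kcal/mol at ωB97M-V/def2-TZVP: within that allowance.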